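Good morning; today you start from the bonds. Which bonds form and which break in `[H]/[N:12]=[C:11](C)/[CH:4]=[CH:6]/N>>C/[C:11]([NH2:12])=[CH:4]/[C-:6]=[NH2+]`? One forms and one breaks. N12-H6 forms and C6-H6 breaks: the hydrogen H6 leaves the carbon C6 and ends on the nitrogen N12. Read the reactant from left to right. N12 is an imine nitrogen with one hydrogen of its own, joined by a double bond to C11. C11 bears a methyl group and is joined by a single bond to C4. C4 carries one hydrogen and is joined by a double bond to C6, and C6 bears an amino group and H6. You have a chain of four atoms, N12, C11, C4 and C6, with a double bond at each end and a single bond in the middle. Now read the product. C11-N12 drops to a single bond, C11-C4 rises to a double bond, and C4-C6 drops to a single bond. N12 has become an amino nitrogen with two hydrogens. C6 has no hydrogen left; it is drawn with a formal negative charge and with a double bond to its own nitrogen, which is drawn with a formal positive charge. At the transition state the reacting atoms H6, C6, C4, C11 and N12 form a ring of five atoms. No ring is left in the product: it is an open chain, like the reactant.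

Turn to `C[C:10](=[C:5](N)N)/[CH:1]=[CH:13]/C>>C[C:10]1=[CH:1][CH:13](C)[C:5]1(N)N`. Here no bond breaks, and one bond, C5-C13, forms. The reactant is again a chain of four atoms with two double bonds, this time all carbon: C5, C10, C1 and C13. C5 bears two amino groups and is joined by a double bond to C10. C10 bears a methyl group and is joined by a single bond to C1. C1 carries one hydrogen and is joined by a double bond to C13, which carries one hydrogen and a methyl group. C5-C13 closes the chain end to end. C5-C10 drops to a single bond, C10-C1 rises to a double bond, and C1-C13 drops to a single bond. At the transition state the reacting atoms form a ring of four atoms. What is there at the end that was not there at the start? A ring of four carbon atoms with one double bond in it; C5 still bears both amino groups, and every hydrogen sits on the atom where it began.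

Now hold the two drawings next to each other. They are alike in several things. Each reactant is one open chain with two double bonds and a single bond between them. In each the two outer double bonds are drawn single in the product and the middle bond is drawn double. Each molecule bears methyl and amino groups. They part in several things too. The chain of the first reaction has a nitrogen at one end, the chain of the second is carbon throughout. The first reaction moves a hydrogen along the chain and closes no lasting ring; the second reaction joins carbon to carbon and keeps its ring. The product of the first reaction is drawn with two formal charges, the product of the second with none. Count the bonds to hydrogen while you are there: the first reactant has eight, namely one on the imine nitrogen, three in the methyl group, one on each of the two chain carbons and two in the amino group; the second reactant has twelve, namely six in the two methyl groups, two on the chain carbons and four in the two amino groups.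

Put the hydrogen shift beside the ring closure: one or more of the bonds that form or break in the first reaction end at a hydrogen atom, in the second reaction none does; both start from one molecule and end as one. Each barrier is counted from the minimum at the reactant end of the path; all stand at ωB97M-V/def2-TZVP on geometries from B3LYP-D3(BJ)/def2-SVP in the gas phase. Zero-point and thermal terms come from a frequency calculation at B3LYP-D3(BJ)/def2-SVP, at 298.15 K. For the first reaction, in kcal/mol: 36.5 in electronic energy, 33.1 with zero-point energy, 33.0 as an enthalpy, 32.7 as a free energy (harmonic, 1 atm), 33.2 as a free energy (low modes after Grimme, 1 M). The second reaction's barrier in kcal/mol: electronic energy 41.5; with zero-point energy 39.8; enthalpy 39.5; free energy (harmonic, 1 atm) 40.5; free energy (low modes after Grimme, 1 M) 40.3. A move of the standard state from 1 atm to 1 M changes neither free-energy barrier: one species goes in and one saddle point comes out in each reaction. What is left of the last step once the standard state is set aside, +0.5 in the first reaction and -0.2 kcal/mol in the second, is the low modes' treatment after Grimme.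

With the hydrogen shift set beside the ring closure, the second reaction's barrier is the higher in both: by 5.0 kcal/mol in electronic energy and by 7.1 kcal/mol in free energy (low modes after Grimme, 1 M), a gap wider by 2.1 kcal/mol. Where H6 travels from carbon C6 to nitrogen N12, -3.4 kcal/mol is the first reaction's zero-point step; the 624 reactions from one molecule, where a hydrogen goes from carbon to nitrogen, have a median of -3.9, with the first tenth at -4.9 and the last at -3.1 kcal/mol: it lies between the two tenths. In the closure of the four-membered carbon ring, the second reaction's zero-point step, -1.7 kcal/mol, lies between the first and the last tenth of the 2,894 reactions from one molecule with no hydrogen among the atoms whose bonds form or break, whose changing bonds close a ring of four: median -1.9, first and last tenth -3.3 and -0.8 kcal/mol. Set the hydrogen shift next to the carbon-carbon closure, and adding zero-point energy moves the first reaction's barrier by -3.4 and the second reaction's by -1.7 kcal/mol: the first reaction's step is the lower by 1.7 kcal/mol. Recall the bonds to hydrogen counted off the two reactants: above 2,500 cm-1 the first reaction has eight modes in the reactant and seven at the saddle point, the second twelve and twelve; in both the first count equals the number of bonds to hydrogen atoms. Bond C6-H6 breaks on the way to the product, and of the two zero-point steps the modes above 2,500 cm-1 give -4.6 in the first reaction and -0.2 kcal/mol in the second, 4.4 kcal/mol apart, the lower in the first reaction; all other modes together give +1.2 in the first and -1.5 kcal/mol in the second. Hydrogen moves in one reaction of the pair and stays put in the other: as in 79 of 100 pairs of this kind, the reaction with a hydrogen among the atoms whose bonds form or break has the lower zero-point step. In the first reaction the bond to hydrogen that is being broken has lost its stiff stretch at the saddle point: that motion has become the way over the barrier; half a quantum of a stretch near 3,000 cm-1, some 4 kcal/mol, is no longer there to be paid.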